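When you say "the barrier" of this step, which number do you mean, given that one saddle point can be quoted in several ways?

Start with the bonds, reading them off `COC(=O)C[C:1]#[N+:3][S-:6].CC/[CH:9]=[N:4]/C>>CC[C@@H:9]1[C:1](CC(=O)OC)=[N:3][S:6][N:4]1C`. Two bonds have to form: C1-C9 and S6-N4. C9-N4 drops to a single bond. C1-N3 is drawn triple on the left and double on the right. The drawn product holds a five-membered ring. As drawn, from left to right, this step is a 1,3-dipolar cycloaddition of a nitrile sulfide to an imine. This way round is one of two ways in which these two partners could add; calculation alone does not settle which way such partners take in an experiment.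

So there are three questions for us. How high is the climb to the saddle point? How far does that number move with the kind of energy? And how far does it move with the level of theory?

Unless something else is named, an energy here is an electronic energy at ωB97M-V/def2-TZVP on geometries from B3LYP-D3(BJ)/def2-SVP in the gas phase and a barrier is counted from the separated molecules. On that footing the calculation finds a barrier that comes to 16.3 kcal/mol above the separated molecules, in electronic energy at ωB97M-V/def2-TZVP//B3LYP-D3(BJ)/def2-SVP in the gas phase.

Now leave the bare electronic energy and go one kind at a time. Zero-point energy comes in next, and the saddle point then has a barrier that comes to 17.2 kcal/mol above the separated molecules, in electronic energy with zero-point energy at ωB97M-V/def2-TZVP//B3LYP-D3(BJ)/def2-SVP in the gas phase. Enthalpy is the next kind. The enthalpy of activation is the enthalpy of the saddle point minus the enthalpy of the separated molecules. For this saddle point that difference is a barrier that comes to 16.7 kcal/mol above the separated molecules, in enthalpy at ωB97M-V/def2-TZVP//B3LYP-D3(BJ)/def2-SVP in the gas phase. Free energy comes after that, and the saddle point has a barrier that comes to 30.2 kcal/mol above the separated molecules, in free energy (harmonic, 1 atm) at ωB97M-V/def2-TZVP//B3LYP-D3(BJ)/def2-SVP in the gas phase. The treatment of the low modes is a further choice, and with it the calculation arrives at a barrier that comes to 31.0 kcal/mol above the separated molecules, in free energy (low modes after Grimme, 1 atm) at ωB97M-V/def2-TZVP//B3LYP-D3(BJ)/def2-SVP in the gas phase. The standard state is the final choice, with a barrier that comes to 28.3 kcal/mol above the separated molecules, in free energy (harmonic, 1 M) at ωB97M-V/def2-TZVP//B3LYP-D3(BJ)/def2-SVP in the gas phase and, beside it, a barrier that comes to 29.1 kcal/mol above the separated molecules, in free energy (low modes after Grimme, 1 M) at ωB97M-V/def2-TZVP//B3LYP-D3(BJ)/def2-SVP in the gas phase.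

Next, keep the structures and change only the level. One set of structures, the saddle point and the minima on both sides as optimised at B3LYP-D3(BJ)/def2-SVP, gives a barrier in electronic energy above the separated molecules in the gas phase of 10.5 kcal/mol at B3LYP-D3(BJ)/def2-SVP, 20.5 kcal/mol at B3LYP/6-31G(d), 18.1 kcal/mol at M06-2X/def2-TZVP, 18.2 kcal/mol at ωB97X-D/def2-TZVP and 16.3 kcal/mol at ωB97M-V/def2-TZVP.

Now measure each of three levels against the level of the geometry itself. Going from B3LYP-D3(BJ)/def2-SVP to B3LYP/6-31G(d)//B3LYP-D3(BJ)/def2-SVP, in electronic energy in the gas phase, raises the barrier, counted from the separated molecules, by 10.0 kcal/mol. In the same way, going from B3LYP-D3(BJ)/def2-SVP to M06-2X/def2-TZVP//B3LYP-D3(BJ)/def2-SVP, in electronic energy in the gas phase, raises the barrier, counted from the separated molecules, by 7.6 kcal/mol. Likewise, going from B3LYP-D3(BJ)/def2-SVP to ωB97X-D/def2-TZVP//B3LYP-D3(BJ)/def2-SVP, in electronic energy in the gas phase, raises the barrier, counted from the separated molecules, by 7.7 kcal/mol.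

That leaves the question of where the step leads once the saddle point is passed. The step has a reaction energy of -31.7 kcal/mol between the minima at the two ends of the path, in electronic energy at ωB97M-V/def2-TZVP//B3LYP-D3(BJ)/def2-SVP in the gas phase. It also has a reaction energy of -20.5 kcal/mol between the minima at the two ends of the path, in electronic energy at B3LYP-D3(BJ)/def2-SVP in the gas phase.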